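I start with what is drawn. The reactant is `C[C:2](O)([OH:3])[CH:7](C)[CH:9]=[O:8]`. C2 carries a methyl group and two hydroxyl groups. One of those hydroxyl groups is O3 with H3 on it. C2 is bonded to C7. C7 carries a methyl group and the aldehyde carbon C9, and C9 is doubly bonded to O8.

Now the products: `C[C:2](O)=[O:3]` and `C/[CH:7]=[CH:9]/[OH:8]`. One is an acid, the other an enol. I go through the bonds one at a time. C2-C7 breaks, so the molecule falls into two parts. O3-H3 breaks. O8-H3 forms. C2-O3 rises to a double bond. C9-C7 rises to a double bond. C9-O8 drops to a single bond. That makes six changes. I count the atoms involved: H3, O3, C2, C7, C9, O8. They close a ring of six atoms at the transition state.

What is open? How are the three bonds that form or break placed along the path? Where on the path does the transition state lie? How high is the barrier? Does the path have one stage or several?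

I fix my terms: by bond order is meant the Wiberg bond order in the IAO basis, by charge the IAO charge. For the energies, barriers are counted from the minimum at the reactant end of the path; unless something else is named they are given in electronic energy, in the gas phase, at B3LYP-D3(BJ)/def2-SVP.

I begin at the reactant end. I want the distance from H3 to the aldehyde oxygen, and the length of the carbon-carbon bond that is to go. The calculation gives this starting position: 1% into the stretch of the path in which the bonds change, the electronic energy at B3LYP-D3(BJ)/def2-SVP in the gas phase stands at 10.2 kcal/mol above the minimum at the reactant end of the path; O8-H3 is 1.68 Å long (bond order 0.10), O3-H3 is 0.98 Å long (0.76), C2-C7 is 1.66 Å long (0.86).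

Next I look near the top. The things to watch are the place of H3 between its two oxygens and the gap between C2 and C7. According to the calculation, 49% into that stretch the energy stands at 28.1 kcal/mol; O8-H3 is 1.34 Å long (bond order 0.30), O3-H3 is 1.09 Å long (0.56), C2-C7 is 2.13 Å long (0.44).

Now the position of the saddle point. The calculation finds that the transition state lies at 53% of the stretch of the path in which the bonds change. By the calculated progress of the bonds, judged by how far the bond changes have come, the transition state is central.

What about the hydrogen and its two oxygen partners? In the calculation, O8-H3 and O3-H3 are about equally far along at the transition state. For the halfway marks the calculation gives that O8-H3 is half changed at 55% of the stretch of the path in which the bonds change, and O3-H3 is half changed at 55% of that stretch. For the carbon-carbon bond it gives that C2-C7 is half changed at 47% of that stretch.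

How many stages? The calculation says that the path has a single stage.

One question is left, the height. The calculation gives a barrier of 28.8 kcal/mol in electronic energy above the minimum at the reactant end of the path at B3LYP-D3(BJ)/def2-SVP in the gas phase. On the same geometry the second calculation gives a barrier of 35.2 kcal/mol in electronic energy above the minimum at the reactant end of the path at ωB97M-V/def2-TZVP//B3LYP-D3(BJ)/def2-SVP in the gas phase.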